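The bonds to be made and broken are read off the labels of `Clc1cccc([C:2]2=[CH:1][CH2:6][C:7](=[O:4])[CH2:8]2)c1>>[O+:4]#[C-:7].Clc1cccc([C:2]([CH:1]=[CH2:6])=[CH2:8])c1`. C6-C7 and C8-C7 break, and these two bonds are lost outright. No bond joins a new pair of atoms: what is made is bond order between atoms that are already neighbours. C6-C1 rises to a double bond, C2-C8 rises to a double bond, and C1-C2 drops to a single bond. C7-O4 rises to a triple bond, the double bond of the ketone becoming the triple bond drawn for carbon monoxide.

The reactant is a five-membered ring ketone with one ring double bond and a chlorophenyl group on that double bond. Going round the ring from the carbon that bears the aryl group, the atoms are C2, C1, C6, C7 and C8, and C8 is bonded back to C2. C7 is the carbonyl carbon, bonded to O4, with a methylene carbon on each side, C6 and C8. C6 is attached to C1, which bears one hydrogen, and C8 is attached to C2. Both methylene carbons therefore stand on the ends of the ring double bond. Cutting C7 out of the ring leaves a chain of four carbons, C8, C2, C1 and C6, with a free valence at each end. Pairing those valences with the double bond between C1 and C2 gives the open product: double bonds between C8 and C2 and between C1 and C6, a single bond between C2 and C1, and the aryl group still on C2. No hydrogen changes its carbon. C7 keeps O4 and departs as carbon monoxide, drawn with a positive formal charge on O4 and a negative one on C7. One molecule thus splits into two, a conjugated diene and carbon monoxide. How high is the barrier to this extrusion?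

No structure was relaxed in a solvent: each number there rests on single points at the gas-phase geometries and is set against the gas phase; energies are electronic, at B3LYP-D3(BJ)/def2-SVP, the barrier counted from the minimum at the reactant end of the path; 0.5 kcal/mol or less counts as about the same. For the extrusion of C7 and O4 from the ring, the calculation gives a barrier of 54.6 kcal/mol in the gas phase. C7 is the one ring atom that leaves, and O4 leaves with it. With the conductor-like model, acetonitrile raises the barrier by 2.4 kcal/mol; toluene raises it by 1.4 kcal/mol. C6 and C8 each carry two hydrogens on both sides of the reaction. With SMD, acetonitrile raises the barrier by 4.3 kcal/mol; toluene raises it by 3.4 kcal/mol. C2 holds the chlorophenyl group in the reactant and in the diene. For toluene SMD leaves the barrier 2.0 kcal/mol above the conductor-like model's, the larger of the two gaps between the models. By charge is meant the IAO charge. The labelled atoms are the ring carbons C1, C2, C6, C7 and C8 of the drawn reactant and the carbonyl oxygen O4; at them C6-C7 and C8-C7 break, C6-C1 and C2-C8 rise to double bonds, C1-C2 drops to a single bond, and C7-O4 rises to a triple bond. Signs aside, the labelled atoms bear 0.40 e less charge at the transition state than at the reactant end of the path. Of every 100 steps computed alike whose labelled atoms bear over 0.10 e less charge, signs aside, at the transition state, acetonitrile in the conductor-like model lowers the barrier in 31, leaves it about the same in 36 and raises it in 33: this step is one of the 33 with the higher barrier; in SMD acetonitrile raises this step's barrier.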